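`c1ccc([CH:4]=[N+:2]=[N-:9])cc1.FC(F)(F)[C:5]#[CH:6]>>FC(F)(F)[C:5]1=[CH:6][C@@H:4](c2ccccc2)[N:2]=[N:9]1`

`COc1ccc([CH:4]=[N+:2]=[N-:9])cc1.FC(F)(F)[C:5]#[CH:6]>>COc1ccc([C@@H:4]2[N:2]=[N:9][C:5](C(F)(F)F)=[CH:6]2)cc1`

Taken from left to right as drawn, the one reaction is a 1,3-dipolar cycloaddition of a diazo compound to an alkyne and so is the other.

One thing separates the two drawings: the phenyl member has a plain phenyl ring on C4, and the 4-methoxyphenyl member has a methoxy group on that ring, at the carbon opposite the one bonded to C4. The bond changes are the same in both. On the left-hand side of each reaction stand two separate molecules. One is the diazo compound, a chain of C4, N2 and N9 with the aryl ring and a hydrogen on C4, a formal plus charge on N2 and a formal minus charge on N9. The other is the alkyne, with a trifluoromethyl group on C5 and a hydrogen on C6. On the right-hand side stands one molecule, built on a five-membered ring of C4, N2, N9, C5 and C6. It has two bonds that the left-hand side lacks: C4-C6 forms, and N9-C5 forms. No bond is gone outright. C4-N2 drops to a single bond, C6-C5 drops to a double bond, and the formal charges on N2 and N9 are gone. The aryl ring sits on C4 on both sides, directly on an atom whose bonds change, in the phenyl member and the 4-methoxyphenyl member alike. The methoxy group is further off: across that ring from C4, on no atom whose bonds change.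

Which member has the lower, that is the more negative, reaction energy is said only for differences above 1.0 kcal/mol; the four reaction energies are electronic energies, computed at B3LYP-D3(BJ)/def2-SVP; the same structures, those optimised in the gas phase, are used in both media; one definition serves both members: right-hand side less left-hand side, taken between the separate, relaxed molecules of the two sides.

In the gas phase the phenyl member shows a reaction energy of -53.0 kcal/mol, the 4-methoxyphenyl member one of -54.1 kcal/mol: a difference of 1.1 kcal/mol, and the 4-methoxyphenyl member lies lower.

The reaction energies in a conductor-like polarizable continuum model of toluene are -53.8 kcal/mol (the phenyl member) and -54.9 kcal/mol (the 4-methoxyphenyl member): a difference of 1.1 kcal/mol, and the 4-methoxyphenyl member lies lower.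

The 4-methoxyphenyl member's reaction energy less the phenyl member's equals the energy of an exchange on paper, in which the 4-methoxyphenyl member's reaction runs forwards and the phenyl member's backwards.

The step from the gas phase to the conductor-like model of toluene changes the reaction energy of the phenyl member by -0.8 kcal/mol and that of the 4-methoxyphenyl member by -0.8 kcal/mol: the difference stays at -1.1 kcal/mol, the same to the tenth.

For this class the count runs over 329 pairs, which draw on 315 reactions: the median sizes are 0.5 kcal/mol for the shift of a reaction energy and 0.3 kcal/mol for the change of a difference; in eight pairs out of ten the change stays at 0.8 kcal/mol or less; a lower member can be named in the gas phase in 261 pairs: in the conductor-like model of toluene the same member is lower in 241, the other in none, and the call is too close in 20; that count includes this pair.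

On a further pair from this class, no correction is applied: the difference in the gas phase is taken over in the conductor-like model of toluene, and eight times out of ten that misses by 0.8 kcal/mol or less; the ranking is kept in 241 of 261 ranked pairs; the 0.3 kcal/mol of a difference compares with 0.5 kcal/mol for a reaction energy on its own: larger, though not double; agreement between the two settings is counted; the accuracy of the continuum model is a separate matter.

The rule holds exactly here: the difference is the same to the tenth at both settings; and the 4-methoxyphenyl member keeps the lower reaction energy from the gas phase to the conductor-like model of toluene.

How often such an estimate holds was counted on some computed cases of the class; for further cases it may hold less often.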